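Notes to self on the ring opening of `Nc1c[nH]c(=O)[nH]1`. Start with what sits where in `O=c1[nH]c[c:7]([NH2:9])[nH:6]1`. C7 is a ring carbon of a five-membered ring and carries the exocyclic amino group, whose nitrogen is N9 and one of whose hydrogens is H9. N6 is the ring nitrogen bonded to C7; on its other side stands the carbonyl carbon, and it has a hydrogen of its own. The other ring neighbour of C7 is a carbon bearing one hydrogen, which leads on to the second ring nitrogen.

The product is the open chain `O=C(/[NH+]=C\[C-:7]=[NH:9])[NH2:6]`. The C7-N6 bond breaks, which opens the ring. The N9-H9 bond breaks and the N6-H9 bond forms, so the hydrogen ends on the nitrogen that has left C7, and N6 becomes the amino end of an amide group. As drawn, C7 bears a negative formal charge, N9 is an imine nitrogen, and the other former ring nitrogen bears a positive formal charge. The atoms N6, C7, N9 and H9 make up a ring of four atoms at the transition state.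

What would one expect from the structures alone? The forecaster reasoned that the open chain should be much less stable than the ring, and that the transition state should therefore be late. The forecaster judged a hydrogen shift through a four-atom ring to be costly in itself, and it thought that the loss of the ring's delocalisation would come on top, so it expected a very high barrier. On the sequence, the forecaster pictured the ring bond stretching at the start and N6 then reaching for the hydrogen. Within the hydrogen's own motion it expected N9-H9 to change before N6-H9. The path as a whole should run in two stages over one saddle, ring opening and then hydrogen transfer.

Conventions for the rest of these notes: energies are given in electronic energy at B3LYP-D3(BJ)/def2-SVP in the gas phase, unless something else is named, and a barrier is counted from the minimum at the reactant end of the path; charges are IAO charges and bond orders are Wiberg bond orders in the IAO basis.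

Now along the path, starting at the reactant end. The thing to look at there is where H9 stands relative to its two nitrogens, and the length of the ring bond: at 1% of the stretch of the path in which the bonds change the electronic energy at B3LYP-D3(BJ)/def2-SVP in the gas phase is 15.7 kcal/mol above the minimum at the reactant end of the path, with N6-H9 at 3.02 Å (bond order 0.00), N9-H9 at 1.02 Å (0.90), C7-N6 at 1.63 Å (0.91).

Next question: which of the three bonds goes when? For the ring bond against the hydrogen's new bond, along the path N6-H9 lags behind C7-N6, and for the ring bond against the hydrogen's old bond, along the path N9-H9 lags behind C7-N6. On the two bonds to H9: the blind forecast that N9-H9 would change before N6-H9 along the path does not hold: along the path N9-H9 and N6-H9 change together. On the shape of the path: the forecast that the path would run in two stages does not hold: the path has a single stage.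

Where is the top? The calculation puts it like this: the transition state comes at 58% of the stretch of the path in which the bonds change. On its character: the blind forecast that the transition state would be late does not hold: judged by how far the bond changes have come, the transition state is early.

How high is it? The calculation gives a barrier of 72.7 kcal/mol in electronic energy above the minimum at the reactant end of the path at B3LYP-D3(BJ)/def2-SVP in the gas phase. On the same geometries the second level gives a barrier of 73.0 kcal/mol in electronic energy above the minimum at the reactant end of the path at ωB97M-V/def2-TZVP//B3LYP-D3(BJ)/def2-SVP in the gas phase. On the height: the blind forecast of 65.0 kcal/mol for the barrier in electronic energy above the minimum at the reactant end of the path at B3LYP-D3(BJ)/def2-SVP in the gas phase came out 7.7 kcal/mol too low.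

Finally the product end, where to check on which nitrogen H9 now sits and how far apart C7 and N6 have come: at 100% of the stretch of the path in which the bonds change the electronic energy at B3LYP-D3(BJ)/def2-SVP in the gas phase is 34.3 kcal/mol above the minimum at the reactant end of the path, with N6-H9 at 1.01 Å (bond order 0.84), N9-H9 at 1.84 Å (0.07), C7-N6 at 2.85 Å (0.01).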